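`C/[N+:4]([O-:1])=[CH:5]/C1CC1.C/[CH:3]=[CH:6]\[N+](=O)[O-]`

The ring to watch has five atoms: O1, N4 and C5 come from the nitrone, C3 and C6 from the alkene. Here is the reaction as drawn: `C/[N+:4]([O-:1])=[CH:5]/C1CC1.C/[CH:3]=[CH:6]\[N+](=O)[O-]>>C[N:4]1[O:1][C@H:6]([N+](=O)[O-])[C@H:3](C)[C@@H:5]1C1CC1`. As drawn, from left to right, this step is a 1,3-dipolar cycloaddition of a nitrone to an alkene.

Take the nitrone. N4 carries a methyl group and a formal positive charge, and it holds O1, which carries the formal negative charge. N4 also has a double bond to C5, and C5 bears a cyclopropyl group and one hydrogen. Now the alkene. C3 and C6 share the double bond; C3 bears a methyl group and one hydrogen, C6 bears a nitro group and one hydrogen. In the product all five atoms stand in one ring, joined by single bonds, in the order O1, N4, C5, C3, C6 and back to O1. The substituents stay where they were: the methyl group on N4, the cyclopropyl group on C5, the methyl group on C3, the nitro group on C6.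

What has to happen can be read straight off the drawing. C5-C3 forms and O1-C6 forms, and those two new bonds close the ring. C5-N4 drops to a single bond, and C3-C6 drops to a single bond. The transition state is exo, with the nitro group as the reference group. What the drawing leaves open is where the transition state lies, how high it stands, and how the two new bonds share out the work.

The setting, unless another is named: electronic energy, B3LYP-D3(BJ)/def2-SVP, the gas phase, with a barrier measured from the complex of the two partners. Also, the bond orders are of Wiberg's kind, in the IAO basis.

Look at the atom pairs C5 and C3, and O1 and C6. 1% into the stretch of the path in which the bonds change, the electronic energy at B3LYP-D3(BJ)/def2-SVP in the gas phase stands at 4.8 kcal/mol above the complex of the two partners; C5-C3 is 2.71 Å long (bond order 0.07), O1-C6 is 2.51 Å long (0.07).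

Where does the transition state lie along this stretch? 46% of the stretch of the path in which the bonds change lies before the transition state. Judged by how far the bond changes have come, the transition state is early.

How high does the path climb to that transition state? The calculation finds a barrier of 15.4 kcal/mol in electronic energy above the complex of the two partners at B3LYP-D3(BJ)/def2-SVP in the gas phase. Beside that stands a barrier of 19.2 kcal/mol in electronic energy above the complex of the two partners at ωB97M-V/def2-TZVP//B3LYP-D3(BJ)/def2-SVP in the gas phase.

Do C5-C3 and O1-C6 change together, or one after the other? Along the path C5-C3 changes before O1-C6.

Which of the two new bonds has come further at the transition state? At the transition state, O1-C6 is less advanced than C5-C3. Bond by bond, C5-C3 has made half of its change by 47% of the stretch of the path in which the bonds change, and O1-C6 has made half of its change by 64% of that stretch. Along the path the bonds change in one stage.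

Now return to C5-C3 and O1-C6. 100% into the stretch of the path in which the bonds change, the electronic energy at B3LYP-D3(BJ)/def2-SVP in the gas phase stands at 13.9 kcal/mol below the complex of the two partners; C5-C3 is 1.57 Å long (bond order 0.94), O1-C6 is 1.47 Å long (0.94). The point at 100% of that stretch is not the path's end: its energy stands 7.4 kcal/mol above the minimum at the product end of the path. The step comes with a reaction energy of -21.3 kcal/mol in electronic energy between the minima at the two ends of the path at B3LYP-D3(BJ)/def2-SVP in the gas phase.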